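What barrier and what transition state does the step `CNC(=O)[CH2:3][CH2:9][Se@:2](C)=[O:4]>>CNC(=O)[CH:3]=[CH2:9].C[Se:2][OH:4]` have?

At first sight the forecaster pictured a cyclic motion in which O4 would take H3 from C3 while C9-Se2 would cleave. As drawn, from left to right, this step is a selenoxide syn elimination.

The drawn structures give the starting points. Se2 carries a methyl group, O4 and C9. C9 is a methylene joined to C3, and C3 bears H3 and stands next to the amide carbonyl. H3-O4 forms, H3-C3 and C9-Se2 break, Se2-O4 drops to a single bond, and C3-C9 rises to a double bond.

The forecaster reasoned that the barrier would depend on three things: the cost of the cyclic arrangement, the weakness of the carbon-selenium bond and the basicity of O4. The forecaster argued that the amide carbonyl would make H3 acidic and that the new double bond would be conjugated with the amide. It reasoned that this conjugation would bring down the product energy and, with it, the barrier. The forecaster expected the amide to pull the barrier toward the lower end of its range for this step. The carbon-selenium bond should start long and weak, and the forecaster expected it to be stretched at the transition state with the bond still partly in place. H3-C3 should also be clearly stretched there, because the forecaster reasoned that the acidic position would ease the transfer of H3. Weighing all this, the forecaster judged that the transition state would be central.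

Now the energies. Unless something else is named, an energy here is an electronic energy at ωB97X-D/def2-TZVP on geometries from B3LYP-D3(BJ)/def2-SVP in the gas phase, and a barrier is counted from the reactant at its lowest located minimum. For the overall balance of the step, the calculation arrives at an 8.2 kcal/mol reaction energy in electronic energy between the separate, relaxed molecules of the two sides at ωB97X-D/def2-TZVP//B3LYP-D3(BJ)/def2-SVP in the gas phase. How high is the climb? Keeping the structures of the saddle point and of the minima on both sides as B3LYP-D3(BJ)/def2-SVP gave them, the barrier in electronic energy above the reactant at its lowest located minimum in the gas phase is 20.7 kcal/mol at B3LYP-D3(BJ)/def2-SVP, 22.1 kcal/mol at B3LYP/6-31G(d), 25.5 kcal/mol at M06-2X/6-31G(d), 26.9 kcal/mol at M06-2X/def2-TZVP and 28.7 kcal/mol at ωB97X-D/def2-TZVP. The blind forecast of 21.0 kcal/mol for the barrier in electronic energy above the reactant at its lowest located minimum at ωB97X-D/def2-TZVP//B3LYP-D3(BJ)/def2-SVP in the gas phase came out 7.7 kcal/mol too low.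

The next question is what the saddle point looks like. The path runs in one stage, and the saddle point carries a single imaginary frequency of 1118i cm-1. Of the stretching of the three forming and breaking bonds in the imaginary mode, H3-O4 makes up 52%; of the stretching of the three forming and breaking bonds in the imaginary mode, H3-C3 makes up 48%. For the third bond, of the stretching of the three forming and breaking bonds in the imaginary mode, C9-Se2 makes up 0%.

Take the bond that H3 leaves: the optimised reactant has H3-C3 at 1.10 Å at the reactant end of the path, and the saddle point has H3-C3 at 1.34 Å at the transition state. The forecast of 1.35 Å for H3-C3 came out 0.01 Å too long, which counts as a hit.

The bond to selenium is next, with C9-Se2 at 2.01 Å at the reactant end of the path in the starting molecule and C9-Se2 at 2.46 Å at the transition state at the saddle point. The forecast of 2.30 Å for C9-Se2 came out 0.16 Å too short.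

On the receiving side the calculation shows H3-O4 at 1.29 Å, and the end of the path brings H3-O4 at 0.97 Å at the product end of the path. The same saddle point has an angle H3-C3-C9-Se2 of 1° at the transition state.

Charges and bond orders come next. The charges are IAO charges and the bond orders are of Wiberg's kind, in the IAO basis, at B3LYP-D3(BJ)/def2-SVP. For the selenoxide group, the reactant has 1.08 e on Se2 at the reactant end of the path and -0.86 e on O4. The saddle point has 0.71 e on Se2 at the transition state and -0.71 e on O4.

The bond orders around the moving hydrogen stand at H3-C3 with a bond order of 0.47 and H3-O4 with a bond order of 0.41. The two bonds of the carbon frame show C9-Se2 with a bond order of 0.48 and C3-C9 with a bond order of 1.32. The bond order of H3-C3 at the transition state, 0.47, and that of C9-Se2, 0.48, are about the same.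

H3-C3 has covered 50% of the way to its product bond order at the transition state, and H3-O4 has covered 48% of the way to its product bond order. C9-Se2 has covered 44% of the way to its product bond order. H3-C3 and H3-O4 are about equally far along at the transition state, and along the path H3-C3 and H3-O4 change together. The computed structure has a synchronicity of 0.96 at the transition state. The three forming and breaking bonds have made 47% of their change in bond order on average at the transition state. The blind forecast that the transition state would be central holds: this is a central transition state.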